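For the step `CC(=O)O[C@H:4]1[CH:5]=[C:7](C)[O:6]1>>CC(=O)O/[CH:4]=[CH:5]/[C:7](C)=[O:6]`, which bonds have to change, and how does its barrier differ from level to level?

O6-C4 breaks, and the four-membered ring of the reactant, made up of C4, C5, C7 and O6, is lost. C5-C4 rises to a double bond. O6-C7 rises to a double bond as well, and C7-C5 drops to a single bond. No bond forms between atoms that are unbonded in the reactant: C5-C4 and O6-C7 both link atoms already joined in the ring. The groups outside the ring stay in place. C4 carries the ester oxygen on both sides of the arrow, and C7 carries the methyl group on both sides. C7 ends as a carbonyl carbon. C4, a stereocentre in the reactant, is a stereocentre no longer, and in the product as drawn the ester oxygen on C4 and the carbon C7 on C5 stand trans across C5-C4.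

As drawn, from left to right, this step is a four-electron ring opening of a 2H-oxete.

The saddle point of this step and the minima on both sides were optimised at B3LYP-D3(BJ)/def2-SVP, and each of the three other levels used here is a single point on those geometries. What does going to each of these levels do to the barrier? How high is the barrier itself at each of them? And what becomes of the reaction energy? The level is B3LYP-D3(BJ)/def2-SVP in the gas phase and the energies are given in electronic energy, unless something else is named; a barrier is counted from the reactant at its lowest located minimum.

The first level to take differs from the geometry's own in the basis set alone. Going from B3LYP-D3(BJ)/def2-SVP to B3LYP-D3(BJ)/6-31G(d)//B3LYP-D3(BJ)/def2-SVP, in electronic energy in the gas phase, moves the barrier, counted from the reactant at its lowest located minimum, by 0.6 kcal/mol, which counts as about the same. The next two levels differ from the geometry's own in both functional and basis set. Going from B3LYP-D3(BJ)/def2-SVP to PBE0-D3(BJ)/def2-TZVP//B3LYP-D3(BJ)/def2-SVP, in electronic energy in the gas phase, raises the barrier, counted from the reactant at its lowest located minimum, by 2.2 kcal/mol. Going from B3LYP-D3(BJ)/def2-SVP to ωB97X-D/def2-TZVP//B3LYP-D3(BJ)/def2-SVP, in electronic energy in the gas phase, raises the barrier, counted from the reactant at its lowest located minimum, by 2.9 kcal/mol.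

Now the barriers themselves, in the same order of levels. The calculation starts from a barrier in electronic energy above the reactant at its lowest located minimum at B3LYP-D3(BJ)/def2-SVP in the gas phase that comes to 17.2 kcal/mol. Beside it stands a barrier in electronic energy above the reactant at its lowest located minimum at B3LYP-D3(BJ)/6-31G(d)//B3LYP-D3(BJ)/def2-SVP in the gas phase that comes to 16.7 kcal/mol. Next comes a barrier in electronic energy above the reactant at its lowest located minimum at PBE0-D3(BJ)/def2-TZVP//B3LYP-D3(BJ)/def2-SVP in the gas phase that comes to 19.4 kcal/mol. The last of the four is a barrier in electronic energy above the reactant at its lowest located minimum at ωB97X-D/def2-TZVP//B3LYP-D3(BJ)/def2-SVP in the gas phase that comes to 20.2 kcal/mol.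

How do the open chain and the ring compare at these levels? The calculation puts the step at a -27.7 kcal/mol reaction energy in electronic energy between the separate, relaxed molecules of the two sides at B3LYP-D3(BJ)/def2-SVP in the gas phase. Beside it stands a -27.6 kcal/mol reaction energy in electronic energy between the separate, relaxed molecules of the two sides at B3LYP-D3(BJ)/6-31G(d)//B3LYP-D3(BJ)/def2-SVP in the gas phase. Next comes a -22.4 kcal/mol reaction energy in electronic energy between the separate, relaxed molecules of the two sides at PBE0-D3(BJ)/def2-TZVP//B3LYP-D3(BJ)/def2-SVP in the gas phase. The last of the four is a -23.9 kcal/mol reaction energy in electronic energy between the separate, relaxed molecules of the two sides at ωB97X-D/def2-TZVP//B3LYP-D3(BJ)/def2-SVP in the gas phase.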